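What sits on the atoms that react, before anything is calculated? The drawing of the methoxy member answers part of this: `CO/[CH:6]=[CH:2]/[CH:9]=[CH2:5].O=C1C=CC(=O)[CH:7]=[C:4]1F>>CO[C@@H:6]1[CH:2]=[CH:9][CH2:5][C@H:7]2C(=O)C=CC(=O)[C@@:4]12F`. On one side, the diene `[CH2:5]=[CH:9]/[CH:2]=[CH:6]/OC` is a chain of four carbons, C6, C2, C9 and C5. C5 is a bare methylene end, and C6 bears the methoxy group through its oxygen. On the other side stands the quinone `O=C1C=CC(=O)[C:4](F)=[CH:7]1`, a six-membered ring with two carbonyl groups. Its double bond C7-C4 is the one that reacts: C7 bears a hydrogen, C4 bears a fluorine, and each of the two is joined to a carbonyl carbon.

What has to change can also be read from the drawing. Two bonds form, C5-C7 and C6-C4, and the reacting atoms make a ring of six atoms. C7-C4 drops to a single bond, and so do C5-C9 and C2-C6, while C9-C2 rises to a double bond.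

What differs between the members? The group on C6. The diene `[CH2:5]=[CH:9]/[CH:2]=[CH:6]/F` carries a fluorine there, `[CH2:5]=[CH:9]/[CH:2]=[CH:6]/C` a methyl group and `[CH2:5]=[CH:9]/[CH:2]=[CH:6]/Br` a bromine. As drawn, the four fall into three kinds: a carbon on C6 in the methyl member, an oxygen in the methoxy member, a halogen in the fluoro and bromo members. In every member the group stands directly on a reacting atom, and the new bond from C6 goes to C4, the carbon with the fluorine. In each product the varied group and that fluorine sit on neighbouring carbons. C5, the other end of the diene, lies three bonds away from C6 along the chain.

What could be said of the barriers from this alone? The forecaster reasoned that the quinone would take electrons from the diene. Any group that raised the electron density of the diene should ease the reaction, and any group that pulled density away should hinder it. The forecaster expected that the methoxy group would be the strongest donor of the four through its oxygen lone pair. The methyl group was thought to be a weaker donor that would come next. The forecaster judged that both halogens would pull electrons and give some back through their lone pairs. Bromine should pull with less force, and fluorine should deactivate its diene the most. The fluorine on C6 might also repel the fluorine on C4 in the fluoro member. The forecaster assumed that the size of bromine would matter little. One would then expect the barriers to climb from methoxy through methyl and bromo to fluoro.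

That needs numbers, and numbers need a convention. What follows is electronic energy at ωB97M-V/def2-TZVP on geometries from B3LYP-D3(BJ)/def2-SVP in the gas phase wherever nothing else is named, with each barrier counted from the separated molecules. Each member's transition state is the exo one; the endo paths are not compared here.

Now the barriers themselves. The blind forecast that the barriers would rise in the order the methoxy member, the methyl member, the bromo member and the fluoro member holds as far as the calculation tells them apart: in rising order of the barrier in electronic energy above the separated molecules at ωB97M-V/def2-TZVP//B3LYP-D3(BJ)/def2-SVP in the gas phase: the methoxy member, 15.7 kcal/mol; the methyl member, 16.8 kcal/mol; the bromo member, 18.7 kcal/mol, and the fluoro member, 18.7 kcal/mol, about the same. How wide is the spread? The four barriers cover a range of 3.0 kcal/mol between the lowest and the highest value of the barrier in electronic energy above the separated molecules at ωB97M-V/def2-TZVP//B3LYP-D3(BJ)/def2-SVP in the gas phase in the series. The same four transition states, taken at the level of their geometries, cover a range of 4.5 kcal/mol between the lowest and the highest value of the barrier in electronic energy above the separated molecules at B3LYP-D3(BJ)/def2-SVP in the gas phase in the series.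

Does the reaction energy change from member to member along with the barrier? In rising order of the reaction energy in electronic energy between the separate, relaxed molecules of the two sides at ωB97M-V/def2-TZVP//B3LYP-D3(BJ)/def2-SVP in the gas phase: the bromo member, -44.8 kcal/mol, and the methyl member, -44.7 kcal/mol, about the same; the fluoro member, -43.6 kcal/mol; the methoxy member, -38.9 kcal/mol.

The transition states themselves are the next thing to examine, and their description needs its terms fixed. The charges are IAO charges and the bond orders are of Wiberg's kind, in the IAO basis, at B3LYP-D3(BJ)/def2-SVP. Where on the path do they lie? The transition state is early in all four members. How much of the bond making has happened there? The two forming bonds have made 36% of their change in bond order on average at the transition state of the methoxy member, and the two forming bonds have made 37% of their change in bond order on average at the transition state of the methyl member. The two forming bonds have made 35% of their change in bond order on average at the transition state of the fluoro member, and the two forming bonds have made 36% of their change in bond order on average at the transition state of the bromo member.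

An average can hide an uneven pair, so how evenly do the two bonds change? In rising order of the synchronicity at the transition state: the methoxy member, 0.59; the methyl member, 0.66; the bromo member, 0.75; the fluoro member, 0.84. Which bond has got further in the methoxy and methyl members? At the transition state of the methoxy member, C6-C4 is less advanced than C5-C7, and at the transition state of the methyl member, C5-C7 is further along than C6-C4.

What of the charges on the two carbons that the new bond joins? On the quinone side, in rising order of the charge on C4 at the transition state: the methoxy member, 0.20 e; the fluoro member, 0.23 e, and the methyl member, 0.23 e, and the bromo member, 0.24 e, about the same. And on the carbon that carries the varied group? In rising order of the charge on C6 at the transition state: the bromo member, -0.20 e; the methyl member, -0.07 e; the methoxy member, 0.11 e; the fluoro member, 0.17 e. Does the charge on C6 go along with the barrier?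

Among the four members, in three of the five pairs that differ in both, the lower barrier in electronic energy above the separated molecules at ωB97M-V/def2-TZVP//B3LYP-D3(BJ)/def2-SVP in the gas phase goes with the more positive charge on C6 at the transition state, in the other two with the more negative: the two do not go one way together.

The question now concerns the distance across C6-C4. In rising order of the length of C6-C4 at the transition state: the fluoro member, 2.33 Å; the bromo member, 2.42 Å; the methyl member, 2.53 Å, and the methoxy member, 2.54 Å, about the same. Does that distance go along with the barrier?

Among the four members, in every pair that differs in both, the lower barrier in electronic energy above the separated molecules at ωB97M-V/def2-TZVP//B3LYP-D3(BJ)/def2-SVP in the gas phase goes with the longer C6-C4 distance at the transition state; in one further pair the barrier differs though that distance does not.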